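Let us start where the forecaster started, with nothing but the two drawings on the board. The forecaster thought at once of a dipole closing onto an alkene in a single step. It reasoned that two sigma bonds would form and that a small ring would close.

We can check the bookkeeping from the drawings ourselves. Partner A is `C=CC[N+:6](=[CH2:8])[O-:2]`, which bears O2, N6 and C8, and partner B is `C/[CH:3]=[CH:1]/C(F)(F)F`, which bears C1 and C3. In partner A the nitrogen N6 carries a formal positive charge, the oxygen O2 a formal negative one, and C8 is an unsubstituted methylene end. An allyl group sits on N6 and takes no part. In partner B the carbon C3 carries a methyl group and C1 carries the trifluoromethyl group, on opposite sides of the double bond. The whole change reads `C=CC[N+:6](=[CH2:8])[O-:2].C/[CH:3]=[CH:1]/C(F)(F)F>>C=CC[N:6]1[CH2:8][C@H:3](C)[C@@H:1](C(F)(F)F)[O:2]1`. C8-C3 forms and O2-C1 forms. In the drawings C8-N6 drops to a single bond, and C3-C1 drops to a single bond too. The product `C=CC[N:6]1[CH2:8][C@H:3](C)[C@@H:1](C(F)(F)F)[O:2]1` holds a ring of five atoms, made of O2, N6, C8, C3 and C1.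

Now the forecaster's chain of thought toward the geometry. The forecaster reasoned that the trifluoromethyl group would pull electron density away from C1, so that C1 should be the carbon that the oxygen end of the dipole engages, but in this it probably mistook C1 for the alkene's electrophilic end, which with such a group is usually the far carbon, here C3. It thought that the bond to the methyl-bearing carbon should be the slower of the two to develop. One would then expect the oxygen-carbon contact to be the shorter one at the saddle point and the carbon-carbon contact the longer one.

On the height of the barrier, the forecaster argued that a dipole of this kind with an alkene lacking a conjugating group should meet a middling barrier. It reasoned that the trifluoromethyl group would help by bringing the alkene's orbitals down, but that the methyl group on the other carbon would keep the barrier from being very low. The forecaster judged that the endo approach should add something on top.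

On the look of the saddle point, the forecaster reasoned that the step should release heat and that both new bonds should still be long there. It therefore expected an early transition state.

Now we turn to the optimised structure. The saddle point is endo, the reacting atoms form a ring of five atoms, and the vibrational analysis shows a single imaginary frequency of 388i cm-1. We ask about the carbon-carbon contact, and the geometry has C8-C3 at 2.11 Å at the transition state. The forecast of 2.25 Å for C8-C3 was 0.14 Å too long, which counts as a hit. For reference, the same pair of atoms ends as C8-C3 at 1.55 Å at the product end of the path.

Next the oxygen end. At the saddle point we find O2-C1 at 2.13 Å at the transition state. For this contact, the forecast of 2.10 Å for O2-C1 was 0.03 Å too short, which counts as a hit. The path finishes with O2-C1 at 1.42 Å at the product end of the path.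

How high is the climb? We need a convention before any energy goes on the board: barriers are counted from the separated molecules; unless something else is named they are given in enthalpy, in the gas phase, at ωB97M-V/def2-TZVP//B3LYP-D3(BJ)/def2-SVP. On the geometry's own level we get a barrier of 6.2 kcal/mol in electronic energy above the separated molecules at B3LYP-D3(BJ)/def2-SVP in the gas phase. We can take that number apart: the 15.1 kcal/mol of electronic energy to distort partner A, the 11.3 kcal/mol of electronic energy to distort partner B and the electronic interaction energy of -20.2 kcal/mol between them add up to the barrier of 6.2 kcal/mol in electronic energy above the separated molecules at B3LYP-D3(BJ)/def2-SVP in the gas phase. The orbitals of the two partners are worth a glance as well, and the gap from the HOMO of partner B to the LUMO of partner A at B3LYP-D3(BJ)/def2-SVP, 7.2 eV, is larger than the gap from the HOMO of partner A to the LUMO of partner B at B3LYP-D3(BJ)/def2-SVP, 5.5 eV. The overall change comes out as a -32.3 kcal/mol reaction energy in enthalpy between the separate, relaxed molecules of the two sides at ωB97M-V/def2-TZVP//B3LYP-D3(BJ)/def2-SVP in the gas phase. With the refined energies the calculation gives a barrier of 13.0 kcal/mol in enthalpy above the separated molecules at ωB97M-V/def2-TZVP//B3LYP-D3(BJ)/def2-SVP in the gas phase. As to that height, the blind forecast of 15.0 kcal/mol for the barrier in enthalpy above the separated molecules at ωB97M-V/def2-TZVP//B3LYP-D3(BJ)/def2-SVP in the gas phase was 2.0 kcal/mol too high, which counts as a hit.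

What remains is how far the bonding has come at the saddle point. A word on definitions: the charges are IAO charges and the bond orders are of Wiberg's kind, in the IAO basis, at B3LYP-D3(BJ)/def2-SVP. In these terms C8-C3 has made 43% of its change in bond order at the transition state, and O2-C1 has made 34% of its change in bond order. So the forecaster's guess that the bond to the methyl-bearing carbon would be the slower to develop did not hold. The bonds inside the partners stand as C8-N6 with a bond order of 1.34, C3-C1 with a bond order of 1.47 and N6-O2 with a bond order of 1.24. We also note that on average the two forming bonds stand at 39% of their change in bond order, and that along the path the bonds change in one stage. Where the saddle point lies along the path is our closing question: the blind forecast that the transition state would be early holds: the saddle point is early.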